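How high is the barrier that holds this ring in its starting form? The case is this molecule:

`[CH2:1]1[CH2:5][C@H:4]([O:6]C(=O)C)[CH2:3][CH2:2][C@@H:7]1[CH2:8]N1CCN(c2cc(=O)c3c(c(cc(c3)C(F)(F)F)[N+](=O)[O-])s2)CC1`

The moving part is the ring C4-C3-C2-C7-C1-C5. C4 carries an acetate through O6, and C7, across the ring, carries C8, a methylene group leading to a piperazine, whose other nitrogen is attached to a fused bicyclic heteroaromatic unit bearing a trifluoromethyl group and a nitro group. What happens here is a cyclohexane ring leaving its chair. In the chair, O6 on C4 is equatorial and C8 on C7 is axial. The neural network potential OrbMol v2 supplied both energies and geometries.

The forecaster read the drawing as a ring with one comfortable group and one burdened one. The acetate oxygen on C4 was judged at ease, while the long arm through C8 on C7 was taken to suffer gauche contacts with the ring and to press against axial hydrogens, leaving the start already strained against its flipped chair. The forecaster then took the parent cyclohexane as the yardstick and reasoned that a deformation moving C7 could tilt the arm outward, relieving part of that strain already at the saddle, which would trim the barrier a little if the ring flattened near C7 rather than near C4. In the twist-boat, the pair was thought able to take pseudo-equatorial and isoclinal positions, so the axial penalty would largely vanish and the end would lie lower than in the parent ring. The acetate and the distant heteroaromatic unit were treated as spectators, with only minor conformational and dispersion effects in the gas phase. No strong contact was anticipated, because the groups lay far apart and the arm's nitrogen carried no acidic hydrogen to bond to the carbonyl.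

The calculation then gave its own account. From the chair the ring goes over to a boat-like form. The total pucker of the ring goes from 0.56 Å in the chair to 0.57 Å in the transition state and to 0.73 Å in the boat-like form. The zero is the starting form, with gas-phase electronic energy. The path crosses a 9.8 kcal/mol barrier. The path began from one starting conformer. For the barrier the guess, 9.8 kcal/mol, equals what was computed. Counted from the start, the final form is 5.2 kcal/mol higher. The guess for the end minus the start, 4.2 kcal/mol, proved 1.0 kcal/mol too low. The boat-like form is separated from the chair by a return barrier of 4.6 kcal/mol. The potential was trained to match ωB97M-V/def2-TZVPD. The path starts from this chair, which need not be the lower one. Other ways out of this chair, and the other chair, were not computed.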